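What does this step cost: `c1(ccccc1)N[C:2](=S)[CH2:3]n1nc(-c2cccc(C)n2)c(c1)-c1cc(ncc1)-c1ccccc1.c1c2C([N:4]([O:6])C(c2ccc1)=O)=O>>n1c(C)cccc1-c1nn([CH:3][C:2](=S)Nc2ccccc2)cc1-c1ccnc(c1)-c1ccccc1.c1cc2C([N:4](C(c2cc1)=O)[OH:6])=O`? In kind, the step is a hydrogen atom transfer to the phthalimide N-oxyl radical.

The drawn structures show what has to change. H3 leaves C3, so C3-H3 breaks, and on the other partner H3-O6 forms. O6 is the oxygen on N4 of the phthalimide oxyl, and N4 stands between the two carbonyl groups of the imide ring. In the substrate, C3 is a methylene carbon with two neighbours besides its hydrogens: a ring nitrogen and C2, which carries the doubly bonded sulfur and the nitrogen of the anilino group. In the carbon product, C3 keeps one hydrogen, stands as the radical centre and remains joined to both neighbours. The other product carries the former H3 on O6.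

This leaves three matters open. How long are the two bonds to H3 at the transition state? Do C3-C2 and N4-O6, drawn as single bonds on both sides of the reaction, differ in length between the structures? And how high is the step, and where does it stop?

The substrate has a C3-H3 distance of 1.09 Å at the path's start. The calculation places H3 between its two partners, with H3-O6 of length 1.19 Å and C3-H3 at 1.36 Å at the transition state. The hydroxyl group of the phthalimide product has H3-O6 at 0.98 Å at the path's product end.

Next come the two neighbouring bonds. On the substrate side, the optimised structures give a C3-C2 separation of 1.52 Å at the path's reactant end, C3-C2 measuring 1.51 Å at the transition state and C3-C2 measuring 1.42 Å at the product end. On the phthalimide side, the matching set is N4-O6 measuring 1.25 Å at the reactant end, N4-O6 measuring 1.32 Å at the saddle and N4-O6 measuring 1.37 Å at the product end of the path.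

That brings the reasoning to the energies. Here, the zero is the two partners' complex, in gas-phase free energy (low modes treated after Grimme, 298 K, 1 atm). OrbMol v2 (a neural network potential) yielded both energies and geometries. The potential was built to copy ωB97M-V/def2-TZVPD. Each electronic energy holds a correction from a small network taught on similar steps at the potential's target DFT level.

For the transition state, the calculation finds a barrier that comes to 23.1 kcal/mol. For the two products, the step has a reaction energy of 7.5 kcal/mol between the two end minima, the products lying together as one complex. The start is one located arrangement of the partners, in one conformer, which need not be the lowest. The correction enters the electronic energy only, and the thermal terms are the potential's own.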